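Look at what sits around the reacting atoms in `CC#[C:7][CH2:4][N:8](O)[CH:5]=O`. The nitrogen N8 carries three things: a hydroxyl group, the formyl carbon C5 and the methylene carbon C4. C4 in turn is bonded to C7, one of the two triple-bonded carbons, and the other alkyne carbon bears a methyl group. The products are `O[N:8]=[CH2:4]` and `CC#[C:7][CH:5]=O`. Setting the two sides next to each other gives the bookkeeping. The formyl carbon is bonded to nitrogen in the reactant and to the alkyne carbon in the product, so N8-C5 breaks and C5-C7 forms. The methylene carbon keeps its nitrogen but is no longer attached to the alkyne, so C4-C7 breaks. C4-N8 rises to a double bond. The four atoms C4, C7, C5 and N8 make up a four-membered ring at the transition state.

What would one guess from the drawing alone? The forecaster reasoned that four atoms in such a small ring could not line up their orbitals well. It reasoned also that a strong carbon-carbon single bond to an alkyne carbon must be given up, so the barrier should be high. The forecaster thought that the nitrogen lone pair and the hydroxyl group would push electron density toward C4 as the bond to the alkyne loosened. It reasoned that this help would put the breaking C4-C7 bond further along than the forming one at the saddle point. The forecaster pictured C7 as carbanion-like and reaching for the electrophilic formyl carbon at a poor angle. It therefore expected the breaking bond to be much stretched and the new bond to be longer still.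

Now the geometry. The saddle point shows lengths of 1.70 Å for C5-C7 and 1.78 Å for C4-C7 and 1.87 Å for N8-C5 at the transition state. For the new bond, the forecast of 2.15 Å for C5-C7 came out 0.45 Å too long. For the breaking carbon-carbon bond, the forecast of 2.05 Å for C4-C7 came out 0.27 Å too long. Side by side, C5-C7 at the transition state, 1.70 Å, is shorter than C4-C7, 1.78 Å.

Lengths of different kinds of bond are hard to set against each other, and bond orders help here; the bond orders are of Wiberg's kind, in the IAO basis and the charges are IAO charges, at B3LYP-D3(BJ)/def2-SVP on the data set's geometries. On how far each has come: C5-C7 stands at 60% of its change in bond order at the transition state, and C4-C7 stands at 46% of its change in bond order. For the bond from nitrogen to the formyl carbon, N8-C5 stands at 60% of its change in bond order. The bond that stays in the ring appears as C4-N8 with a bond order of 1.25. The blind forecast that C4-C7 would be further along than C5-C7 at the transition state has the numbers leaning against it: they put C5-C7 ahead, though not by enough on every measure for a firm call. Over the whole set, on average the three forming and breaking bonds stand at 55% of their change in bond order at the transition state, and this is a central transition state.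

Did C7 really pick up carbanion character, and is C5 the positive centre? The calculation gives -0.15 e on C7 at the transition state and 0.28 e on C5.

That leaves the energies, and a word on conventions belongs here: the level is B3LYP-D3/TZVP in the gas phase and the energies are given in electronic energy, unless something else is named; a barrier is counted from the reactant as the data set optimised it on its own. The energies are the RGD1 data set's own, at B3LYP-D3/TZVP; the set assigned the saddle point to this reaction with a trained classifier and reports no path followed from it at a DFT level; bond orders and charges are ours, at B3LYP-D3(BJ)/def2-SVP on the data set's geometries. For the forward climb the calculation gives a barrier of 78.8 kcal/mol in electronic energy at B3LYP-D3/TZVP in the gas phase (above the reactant as the data set optimised it on its own). Held against that figure, the blind forecast of 52.0 kcal/mol for the barrier in electronic energy at B3LYP-D3/TZVP in the gas phase (above the reactant as the data set optimised it on its own) came out 26.8 kcal/mol too low. How do the two sides compare? The calculation gives a reaction energy of 22.6 kcal/mol in electronic energy at B3LYP-D3/TZVP in the gas phase (between the molecules of the two sides, each as the data set optimised it on its own). For the way back, joining the two fragments again, it gives a 56.2 kcal/mol reverse barrier in electronic energy at B3LYP-D3/TZVP in the gas phase (above the separate products, each as the data set optimised it on its own).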